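The reacting atoms of this step carry different groups, and the drawn reaction shows which: `COC(=O)[N:2]=[N+:3]=[N-:1].COC(OC)/[CH:7]=[CH:8]/C>>COC(=O)[N:2]1[N:3]=[N:1][C@H:8](C)[C@H:7]1C(OC)OC`. On the azide, the methoxycarbonyl group sits on N2, the nitrogen bonded to the carbonyl carbon. N3 stands in the middle of the nitrogen chain and bears a formal positive charge; N1 stands at the free end and bears a formal negative charge. On the alkene, C7 bears the dimethoxymethyl group and one hydrogen, while C8 bears the methyl group and one hydrogen. The two carbons of the alkene are therefore unlike each other, and the two outer nitrogens of the azide are unlike each other as well. Two bonds form: N2-C7 joins the nitrogen bearing the methoxycarbonyl group to the carbon bearing the dimethoxymethyl group, and N1-C8 joins the free end of the chain to the carbon bearing the methyl group. C7-C8 drops to a single bond, and N2-N3 drops to a single bond, while N3-N1 is drawn double on both sides. In the drawn product both formal charges are gone. The product holds a five-membered ring of three nitrogens and two carbons. The methoxycarbonyl group, the dimethoxymethyl group and the methyl group all remain as substituents on that ring. The step drawn here, read from left to right, is a 1,3-dipolar cycloaddition of an azide to an alkene.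

The path can now be followed from the reactant end. The setting, unless another is named: electronic energy, B3LYP-D3(BJ)/def2-SVP, the gas phase, with a barrier measured from the complex of the two partners. By bond order is meant the Wiberg bond order in the IAO basis. The atoms to look at are N2 and C7, and N1 and C8. 3% of the way along the stretch of the path in which the bonds change, the electronic energy at B3LYP-D3(BJ)/def2-SVP in the gas phase lies 13.8 kcal/mol above the complex of the two partners; N2-C7 measures 2.51 Å (bond order 0.06), N1-C8 measures 2.60 Å (0.06).

Where does the transition state lie? The transition state comes at 43% of the stretch of the path in which the bonds change. How high does it stand? The calculation gives a barrier of 21.8 kcal/mol above the complex of the two partners, in electronic energy at B3LYP-D3(BJ)/def2-SVP in the gas phase. Beside it stands a barrier of 25.7 kcal/mol above the complex of the two partners, in electronic energy at ωB97M-V/def2-TZVP//B3LYP-D3(BJ)/def2-SVP in the gas phase. How far have the bond changes come at that point? Judged by how far the bond changes have come at the transition state, 34% on average (under 40% early, over 60% late), the transition state is early; the per cent of the stretch says where it lies on the way, which is another measure. The path runs in one stage.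

The bonds to look at here are N2-C7 and N1-C8. 75% of the way along the stretch of the path in which the bonds change, the electronic energy at B3LYP-D3(BJ)/def2-SVP in the gas phase lies 10.5 kcal/mol above the complex of the two partners; N2-C7 measures 1.90 Å (bond order 0.66), N1-C8 measures 1.72 Å (0.79). From the point at 75% of that stretch the energy has 31.9 kcal/mol yet to fall to the minimum at the product end of the path. The step has a -21.4 kcal/mol reaction energy between the minima at the two ends of the path, in electronic energy at B3LYP-D3(BJ)/def2-SVP in the gas phase.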